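Both members share one skeleton, drawn for the methyl member as `C[O:8][C:1](C)(C)[C:9](=O)[NH:6]C>>C[O:8][C:9](=O)[C:1](C)(C)[NH:6]C` and for the hydroxy member as `C[O:8][C:1](C)(C)[C:9](=O)[NH:6]O>>C[O:8][C:9](=O)[C:1](C)(C)[NH:6]O`. The quaternary carbon C1 carries two methyl groups, the methoxy oxygen O8 and the carbonyl carbon C9, and C9 in turn carries the amide nitrogen N6. Between reactant and product the two heteroatoms exchange their carbons. C1-N6 forms and C9-O8 forms, while C1-O8 breaks and N6-C9 breaks. The four reacting atoms make up a ring of four at the saddle point. The one position that varies is the group on N6, an atom that itself exchanges one bond for another: a methyl group in `CNC(=O)C(C)(C)OC`, a hydroxy group in `COC(C)(C)C(=O)NO`.

From the structures alone, the forecaster reasoned that N6 would have to give up its conjugation with the carbonyl group and would carry negative charge at the transition state. It reasoned that a hydroxy group on nitrogen should weaken that conjugation in the reactant and should stabilise the charge gathering on N6. The forecaster argued that the neighbouring oxygen lone pairs would make N6 a better nucleophile toward C1. A methyl group was expected to strengthen the amide conjugation that has to be given up. The forecaster concluded that the hydroxy member would have the lower barrier, and it expected a clear gap between the two.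

For the energies that bear on this, the level is B3LYP-D3/TZVP in the gas phase and the energies are given in electronic energy, unless something else is named; a barrier is counted from the reactant as the data set optimised it on its own. The energies are the RGD1 data set's own, at B3LYP-D3/TZVP; the set assigned each saddle point to its reaction with a trained classifier and reports no path followed from any of them at a DFT level; bond orders and charges are ours, at B3LYP-D3(BJ)/def2-SVP on the data set's geometries. On the two barriers: the blind forecast that the hydroxy member would have the lower barrier holds: the barrier in electronic energy at B3LYP-D3/TZVP in the gas phase (above the reactant as the data set optimised it on its own) for the hydroxy member, 69.6 kcal/mol, is lower than that for the methyl member, 77.4 kcal/mol. The calculation gives the difference directly: the barrier in electronic energy at B3LYP-D3/TZVP in the gas phase (above the reactant as the data set optimised it on its own) of the hydroxy member lies 7.8 kcal/mol below that of the methyl member. On the size of the gap: the blind forecast of 3.0 kcal/mol for the gap by which the hydroxy member would lie below the other, both barriers taken in electronic energy at B3LYP-D3/TZVP in the gas phase (above the reactant as the data set optimised it on its own), came out 4.8 kcal/mol too small.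

The varied group stands on N6. The bonds to ask about next are those of nitrogen. For the forming one, C1-N6 at the transition state of the hydroxy member, 2.36 Å, is longer than that bond at the transition state of the methyl member, 2.32 Å. The two bonds to O8 come next: C9-O8 at the transition state of the hydroxy member, 1.54 Å, is shorter than that bond at the transition state of the methyl member, 1.58 Å, and C1-O8 at the transition state of the hydroxy member, 2.23 Å, is shorter than that bond at the transition state of the methyl member, 2.27 Å.

For statements on how far a bond has changed, by bond order is meant the Wiberg bond order in the IAO basis, at B3LYP-D3(BJ)/def2-SVP on the data set's geometries. Across the pair, the two members are about the same in the N6-C9 distance, the share of its change in bond order that C1-N6 has made, the share of its change in bond order that C9-O8 has made, the share of its change in bond order that C1-O8 has made and the share of its change in bond order that N6-C9 has made, all at the transition state. Within the methyl member, C1-O8 is further along than C9-O8 at the transition state of the methyl member, and at the transition state of the methyl member, C9-O8 is further along than C1-N6. In the same member, at the transition state of the methyl member, C9-O8 is further along than N6-C9. Within the hydroxy member, at the transition state of the hydroxy member, C1-N6 is less advanced than C1-O8, and C9-O8 is further along than N6-C9 at the transition state of the hydroxy member. As to position, the transition state is central in both members.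

What remains is the energy between the two sides of each step, where the calculation finds that the reaction energy in electronic energy at B3LYP-D3/TZVP in the gas phase (between the molecules of the two sides, each as the data set optimised it on its own) for the hydroxy member, -4.8 kcal/mol, is lower than that for the methyl member, 3.5 kcal/mol.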